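What can be read off the drawing before any number is asked for? The reactant `COCc1c[cH:10][cH:4][cH:6][c:5]1[O:2][CH2:11][CH:7]=[CH2:8]` is a benzene ring that carries an allyloxy group on C5 and a methoxymethyl group on the ring carbon on the other side of C5. C6, the ring neighbour of C5 on the free side, bears only a hydrogen. The allyl chain runs from O2 through the methylene C11 and the middle carbon C7 to the terminal methylene C8, and it carries no substituent. In the product `COCC1=C[CH:10]=[CH:4][C@H:6]([CH2:8][CH:7]=[CH2:11])[C:5]1=[O:2]` the chain hangs on C6 through C8, and O2 belongs to a carbonyl group on C5. The bond C6-C8 forms. The bond O2-C11 breaks. C5-O2 rises to a double bond, C11-C7 rises to a double bond, and C7-C8 drops to a single bond. Six atoms, O2, C11, C7, C8, C6 and C5, make up the ring at the transition state, and its shape is a boat.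

What would one say from the structures alone? The forecaster reasoned that the methoxymethyl group does not block the site of the new bond. It thought that the boat arrangement should cost more than a chair, and it expected a barrier raised further by the partial loss of the ring's aromatic stabilisation at the saddle point. The forecaster judged the bond to oxygen weak and polarisable, so it expected this bond to change ahead of the carbon-carbon bond. The forecaster argued that the dienone is the less stable side, so the transition state should lie late. It expected a single saddle and one continuous stage.

Before an energy means anything, its convention has to be known: barriers are counted from the minimum at the reactant end of the path; unless something else is named they are given in electronic energy, in the gas phase, at B3LYP-D3(BJ)/def2-SVP. The same holds for the measure of bonding: the bond orders are of Wiberg's kind, in the IAO basis.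

Where do the two bonds stand at the start of the stretch? In the calculation, at 4% of the stretch of the path in which the bonds change the electronic energy at B3LYP-D3(BJ)/def2-SVP in the gas phase is 15.7 kcal/mol above the minimum at the reactant end of the path, with C6-C8 at 2.70 Å (bond order 0.03), O2-C11 at 1.55 Å (0.84). The next thing to know is the height of the top of the path. The computed path has a 35.7 kcal/mol barrier in electronic energy above the minimum at the reactant end of the path at B3LYP-D3(BJ)/def2-SVP in the gas phase. How much does that figure depend on the method? A second method on the same geometry gives a 43.1 kcal/mol barrier in electronic energy above the minimum at the reactant end of the path at ωB97M-V/def2-TZVP//B3LYP-D3(BJ)/def2-SVP in the gas phase. On the height: the blind forecast of 36.0 kcal/mol for the barrier in electronic energy above the minimum at the reactant end of the path at B3LYP-D3(BJ)/def2-SVP in the gas phase was 0.3 kcal/mol too high, which counts as a hit.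

Where along the stretch is that top reached? The transition state lies at 54% of the stretch of the path in which the bonds change. The blind forecast that the transition state would be late does not hold: judged by how far the bond changes have come, the transition state is central.

Which of the two bonds has moved further at given points? O2-C11 reaches half of its change at 35% of the stretch of the path in which the bonds change, and C6-C8 reaches half of its change at 66% of that stretch. As for the sequence, the blind forecast that O2-C11 would change before C6-C8 along the path holds: along the path O2-C11 changes before C6-C8.

Is there any resting place on the way? Regarding the shape of the path, the forecast that the path would run in one stage holds: the path runs in one stage.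

What remains to look at is the product end, with C8 on the ring and O2 parted from the chain: at 100% of the stretch of the path in which the bonds change the electronic energy at B3LYP-D3(BJ)/def2-SVP in the gas phase is 21.2 kcal/mol above the minimum at the reactant end of the path, with C6-C8 at 1.67 Å (bond order 0.87), O2-C11 at 2.60 Å (0.02).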